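`FC(F)(F)[C:8]1=[C:1](c2ccccn2)[C:10](=[O:9])[C:6](=[O:2])[O:3]1`

On the five-membered ring of the reactant, a trifluoromethyl group sits on C8 and a pyridine ring, joined through the carbon next to its nitrogen, sits on C1. The step as drawn is `FC(F)(F)[C:8]1=[C:1](c2ccccn2)[C:10](=[O:9])[C:6](=[O:2])[O:3]1>>[O+:2]#[C-:6].FC(F)(F)[C:8](=[O:3])[C:1](c1ccccn1)=[C:10]=[O:9]`. As drawn, from left to right, this step is a loss of carbon monoxide from a furan-2,3-dione to an alpha-oxoketene.

The ring of `[O:2]=[C:6]1[O:3][C:8](C(F)(F)F)=[C:1](c2ccccn2)[C:10]1=[O:9]` is made of O3, C6, C10, C1 and C8, with a double bond between C1 and C8. C6 is the carbon of a cyclic ester: it is bonded to the ring oxygen O3, to C10, and by a double bond to O2. C10 is a ketone carbon with O9 on it, and it stands between C6 and C1. Two ring bonds break, O3-C6 and C6-C10. C6 leaves with O2 as `[C-:6]#[O+:2]`, and C6-O2 is drawn double in the reactant and triple in that small molecule. The other product is the open chain `[O:9]=[C:10]=[C:1]([C:8](=[O:3])C(F)(F)F)c1ccccn1`. O3-C8 rises to a double bond. C8 is a ketone carbon in this product, bonded to the trifluoromethyl group and to C1. C1-C8 drops to a single bond, and C10-C1 rises to a double bond. C1 carries the pyridine ring and is the end carbon of the ketene unit, whose central carbon is C10 and whose oxygen is O9.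

A barrier is counted from the reactant at its lowest located minimum; no structure was relaxed in a solvent model: each such model acts on the gas-phase geometries as they are; barriers are told in electronic energy, at B3LYP-D3(BJ)/def2-SVP. From the gas phase to a conductor-like polarizable continuum model of acetonitrile this step's barrier goes from 29.8 kcal/mol to 30.8 kcal/mol, a shift of +1.0 kcal/mol with the change of medium. Among the steps counted for the class, 368 in all, eight of ten shifts lie from +1.8 kcal/mol to +3.7 kcal/mol, around a median of +3.1 kcal/mol; this step belongs to those counted and lies below that span. Where a further step of this class comes in, the estimate of the barrier in the conductor-like model of acetonitrile is the value in the gas phase plus 3.1 kcal/mol; the margin that goes with the estimate is 1.3 kcal/mol (so far does the span reach from its median); the margin speaks of the shift alone and leaves open whether the continuum model is right. This step's barrier by the rule is 29.8 kcal/mol plus 3.1 kcal/mol, which is 32.9 kcal/mol; the calculation in the conductor-like model of acetonitrile gives 30.8 kcal/mol, a distance of 2.1 kcal/mol, outside the margin; the barrier in the gas phase, left as it is, lies 1.0 kcal/mol from the value computed in the conductor-like model of acetonitrile: nearer than the rule's estimate.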